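Which bonds form and which break? You have two reactions in front of you: `[H]/N=[CH:4]/[C:12](=O)C[C:1](N)=[O:13]>>[H]/N=[CH:4]/[C:1]1(N)C[C:12](=O)[O:13]1` is the first reaction and `CN1[C:7](=[O:10])C[CH:8](C)[CH:6]1[OH:14]>>CN([C:7]1([OH:10])C[CH:8]1C)[CH:6]=[O:14]` is the second reaction.

Begin with the first reaction. Two bonds form there and one breaks: C1-C4 forms, C12-O13 forms, and C12-C4 breaks. In the same step C1-O13 drops to a single bond. To see what that means, read the reactant along its chain. C4 is an imine carbon: it carries one hydrogen and a double bond to a nitrogen that bears a hydrogen of its own. C4 is joined to C12, a ketone carbon. A methylene group links C12 to C1, and C1 is the carbon of a primary amide, with an amino group and its carbonyl oxygen, O13. So you have an open chain with three functions in a row: imine, ketone, amide.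

Now follow the atoms. The imine unit leaves C12 and ends up on C1. O13 stays on C1 and also takes a bond to C12, which keeps its own carbonyl oxygen. Count the neighbours of C1 in the product and you find four single bonds: to the amino group, to C4, to the methylene carbon and to O13. The chain has closed into a four-membered ring made of C1, the methylene carbon, C12 and O13, which is a lactone. What is there at the end that was absent at the start? The ring, the ester link at C12, and a saturated carbon that carries both the amino group and the imine unit. Ketone and amide are gone; the imine unit is intact, and so is the amino group. At the transition state the reacting atoms form a ring of four atoms: C1, C4, C12 and O13. Every atom in that list is carbon or oxygen. Each hydrogen of the reactant stays on the atom that carried it.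

Turn now to the second reaction. Here two bonds form and two break: C8-C7 forms, O10-H14 forms, C6-C8 breaks and O14-H14 breaks. In the same step C6-O14 rises to a double bond and C7-O10 drops to a single bond. The reactant is a five-membered lactam, and you can walk round its ring from the nitrogen, which carries a methyl group. C7 is the carbonyl carbon, with O10 on it. Next comes a methylene group, then C8, which bears a methyl group and one hydrogen, then C6, joined back to the nitrogen. C6 also bears one hydrogen and a hydroxyl group made of O14 and H14, so this carbon holds both a nitrogen and an oxygen.

Follow these atoms too. C6 parts from C8 and ends as the carbon of a formyl group on the nitrogen, with O14 as its carbonyl oxygen. H14 passes from O14 to O10, and the lactam's carbonyl oxygen ends as a hydroxyl group on C7. C7 and C8 are now bonded, and with the methylene group they make a three-membered ring of carbon atoms. The five-membered ring has opened, and a cyclopropane stands in the product: C7 carries the hydroxyl group and the nitrogen, C8 keeps its methyl group and its hydrogen. The nitrogen keeps its methyl group too, and it now bears the formyl group and the cyclopropane ring. At the transition state the reacting atoms form a ring of six atoms: C6, C8, C7, O10, H14 and O14.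

Now lay the two drawings next to each other. In both, one carbon changes its partner: a carbon-carbon bond breaks at one end, and a new carbon-carbon bond forms at the carbon of a carbonyl group that also bears a nitrogen. In the first reaction the carbon that moves crosses a methylene group; in the second reaction it crosses the ring nitrogen. In both, the oxygen of that carbonyl group ends singly bonded. From there the two part ways: in the first reaction that oxygen ends in a ring, bonded to a second carbon, and in the second reaction it ends as a hydroxyl group. The first reaction turns a chain into a ring; the second reaction turns one ring into another, with a new carbonyl group outside it. The first reactant holds an imine and a ketone; the second holds a ring with two methyl groups around it and a hydroxyl group.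

Look down the atoms at the changing bonds in each drawing: in the second reaction a hydrogen is among the atoms whose bonds form or break, in the first reaction none is; both start from one molecule and end as one; the two are paired because their electronic barriers lie within 5.0 kcal/mol, their heavy atoms within three, they share no molecule and are not of one class.

Keep the two rings of reacting atoms in mind, four atoms in the first reaction and six in the second. Each barrier is counted from the minimum at the reactant end of the path; all stand at ωB97M-V/def2-TZVP on geometries from B3LYP-D3(BJ)/def2-SVP in the gas phase. Zero-point and thermal terms come from a frequency calculation at B3LYP-D3(BJ)/def2-SVP, at 298.15 K.

For the first reaction, in kcal/mol: 92.7 in electronic energy, 89.7 with zero-point energy, 89.6 as an enthalpy, 90.6 as a free energy (harmonic, 1 atm), 90.1 as a free energy (low modes after Grimme, 1 M).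

The second reaction's barrier in kcal/mol: electronic energy 92.8; with zero-point energy 87.7; enthalpy 87.5; free energy (harmonic, 1 atm) 88.3; free energy (low modes after Grimme, 1 M) 88.1.

Each drawing has one structure on the left of its arrow and one on the right. A move of the standard state from 1 atm to 1 M changes neither free-energy barrier: one species goes in and one saddle point comes out in each reaction. What is left of the last step once the standard state is set aside, -0.5 in the first reaction and -0.2 kcal/mol in the second, is the low modes' treatment after Grimme.

In electronic energy the two barriers lie within 1.0 kcal/mol of each other; in free energy (low modes after Grimme, 1 M) the first reaction's is the higher by 2.0 kcal/mol. Step by step, the first reaction's barrier less the second's changes by +2.1 with zero-point energy, by +0.1 on the way to enthalpy, by +0.2 on the way to free energy and by -0.3 kcal/mol in the last step: together +2.1 kcal/mol, from -0.1 kcal/mol in electronic energy to +2.0 kcal/mol in free energy (low modes after Grimme, 1 M); a plus raises the first reaction's barrier against the second's. Of the four steps zero-point energy moves the gap most; that step leads in 74 of every 100 pairs of this kind (a hydrogen at the changing bonds in one reaction alone; both from one molecule to one) drawn as this one is, computed alike, in which one step leads at all. Zero-point energy shifts the second reaction's barrier by -5.1 and the first reaction's by -3.0 kcal/mol; 2.1 kcal/mol lies between the two steps, and the lower one is the second reaction's.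

O14-H14 is the bond of the hydroxyl group on C6, the ring carbon next to the nitrogen in the reactant of the second reaction. The first reaction has six modes above 2,500 cm-1 in the reactant and six at the saddle point; the second has eleven and ten; in both the first count equals the number of bonds to hydrogen atoms; O14-H14, the one bond to hydrogen that breaks in the second reaction, stands beside one such mode that is missing at its saddle point; the first reaction has no bond to hydrogen that breaks and keeps every such mode. Across both drawings, with the stretches of their bonds to hydrogen on one side and everything else on the other, of the two zero-point steps the modes above 2,500 cm-1 give -0.4 in the first reaction and -5.3 kcal/mol in the second, 4.9 kcal/mol apart, the lower in the second reaction; all other modes together give -2.6 in the first and +0.2 kcal/mol in the second. For this pair, with a hydroxyl hydrogen travelling between two oxygens in the second reaction, the zero-point step is the lower where a hydrogen is among the atoms whose bonds form or break, as in 79 of 100 pairs of this kind; here every pair of the kind is counted, whichever step leads, and only the two zero-point steps are compared. The modes above 2,500 cm-1 are the stretches of the bonds to hydrogen; in the second reaction the hydrogen whose bond breaks has no such stretch at the saddle point, and that stretch's zero-point energy comes off the barrier; the modes above 2,500 cm-1 put 4.9 kcal/mol between the two zero-point steps, and all other modes together take back 2.8 kcal/mol of it.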